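The question is which bonds change, and between which named atoms, in the step `COC(=O)C[C@@:5]1([N+:1](C)(C)[O-:2])CC[CH2:6]1>>COC(=O)C[C:5]1=[CH:6]CC1.C[N:1](C)[OH:2]`. The step drawn here, read from left to right, is a Cope elimination.

In the reactant `COC(=O)C[C:5]1([N+:1](C)(C)[O-:2])CC[CH2:6]1`, C5 is a member of a four-membered carbon ring and bears two groups outside that ring: N1 and a methylene group that leads to a methyl ester group. N1 carries two methyl groups and O2; the drawing gives N1 a positive formal charge and O2 a negative one. C6, a ring neighbour of C5, is a methylene carbon and holds H6. C5 has a stereo mark in the drawn step but is no stereocentre, as its two ring branches differ only in the label on C6. H6 passes from C6 to O2: the H6-C6 bond breaks and the H6-O2 bond forms. The C5-N1 bond breaks as well, and C6-C5 rises to a double bond. Two molecules result. One is `COC(=O)C[C:5]1=[CH:6]CC1`. The other is `C[N:1](C)[OH:2]`, in which O2 is bonded to N1 and the former H6, and neither atom bears a formal charge.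

Each barrier stands above the reactant at its lowest located minimum; barriers are told in electronic energy, at B3LYP-D3(BJ)/def2-SVP; the structures are the gas-phase ones throughout, and a solvent model is laid on them in single-point calculations. For this step the calculation gives a barrier of 26.1 kcal/mol in a conductor-like polarizable continuum model of acetonitrile and of 24.8 kcal/mol in the SMD (solvation model based on density) continuum model of acetonitrile: a change of -1.3 kcal/mol. Across the 64 steps counted in this class, this change of model moves the barrier by -1.2 kcal/mol in the median; -1.6 kcal/mol to -0.8 kcal/mol covers eight of ten steps; this step is one of the counted; it lies within that span. If a further step of this class is in question, the barrier in the SMD model of acetonitrile is estimated as the one in the conductor-like model of acetonitrile less 1.2 kcal/mol; that estimate has a margin of 0.4 kcal/mol (so far does the span reach from its median); the margin tells how well the one model's barrier can stand in for the other's, nothing on either model's accuracy. With this step's own numbers the rule reads 26.1 kcal/mol less 1.2 kcal/mol, or 24.9 kcal/mol; the barrier computed in the SMD model of acetonitrile is 24.8 kcal/mol, and that leaves 0.1 kcal/mol, inside the margin; without the 1.2 kcal/mol of the rule the gap is 1.3 kcal/mol. On the same geometries the more reliable ωB97M-V/def2-TZVP puts this step's gas-phase barrier 10.4 kcal/mol higher than B3LYP-D3(BJ)/def2-SVP does.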